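`CC(C)(C)[S@:7](=[O:6])[S:9][CH2:5]c1cc(F)cc(F)c1>>CC(C)(C)[S:7][OH:6].Fc1cc(F)cc([CH:5]=[S:9])c1`

`CC(C)(C)[S@:7](=[O:6])[S:9][CH2:5]c1cccc(F)c1>>CC(C)(C)[S:7][OH:6].Fc1cccc([CH:5]=[S:9])c1`

The two reactions shown share their class: either one, taken from left to right as drawn, is a syn elimination of a thiosulfinate over five centres, giving a thiocarbonyl compound and a sulfenic acid.

The single change between the two structures is one ring position: where the 3,5-difluorophenyl member has a fluorine atom, the 3-fluorophenyl member has a hydrogen atom. That ring is the group on C5. The left-hand side of each reaction is one molecule. In it, a tert-butyl group sits on S7, which is double-bonded to O6 and joined to S9; S9 is joined to C5, and C5 bears H5 and the ring. The right-hand side is two separate molecules. One is the sulfenic acid, identical for both members, with S7 joined to O6 and the former H5 now on O6. The other is the thiocarbonyl compound, which keeps the ring on C5 and differs between the members by that ring. Both reactions make and break the same bonds. H5-O6 forms. H5-C5 breaks, and S9-S7 breaks. C5-S9 rises to a double bond, and S7-O6 drops to a single bond. On both sides the ring is attached directly to C5, an atom whose bonds change. The changed ring position lies further off: counted around the ring, it is next but one to the ring carbon that carries C5.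

The structures of reactants and products were optimised once, at B3LYP-D3(BJ)/def2-SVP, and both levels use them; for both members the reaction energy is taken between the separate, relaxed molecules of the two sides, right-hand side less left-hand side; lower means further towards the negative; at 1.0 kcal/mol or less apart, two reaction energies are too close to call; the four reaction energies are electronic energies, computed for the gas phase.

At M06-2X/def2-TZVP the 3,5-difluorophenyl member shows a reaction energy of 17.6 kcal/mol, the 3-fluorophenyl member one of 16.5 kcal/mol, so that the 3-fluorophenyl member lies 1.1 kcal/mol lower.

Taken at ωB97M-V/def2-TZVP, the reaction energy is 19.6 kcal/mol in the 3,5-difluorophenyl member's case and 18.6 kcal/mol in the 3-fluorophenyl member's: a difference of 1.0 kcal/mol, too close to call.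

Subtracting the 3,5-difluorophenyl member's reaction energy from the 3-fluorophenyl member's gives the energy of a formal exchange: the 3-fluorophenyl member's reaction forwards, the 3,5-difluorophenyl member's backwards.

The shifts from M06-2X/def2-TZVP to ωB97M-V/def2-TZVP are +2.0 kcal/mol (the 3,5-difluorophenyl member) and +2.1 kcal/mol (the 3-fluorophenyl member); with its sign, the difference is -1.1 kcal/mol before and -1.0 kcal/mol after the change, 0.1 kcal/mol apart.

The count for this class covers 82 pairs built from 64 reactions: 0.3 kcal/mol is the median size of a difference's change, 1.5 kcal/mol that of a reaction energy's shift; in eight pairs out of ten the change is 0.7 kcal/mol or less; of 60 pairs with a lower member at M06-2X/def2-TZVP, that member is still the lower at ωB97M-V/def2-TZVP in 54, the other one in none, and the call is too close in 6; this pair is one of the pairs counted for the class.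

Given a further pair from this class, take the difference at ωB97M-V/def2-TZVP to be its value at M06-2X/def2-TZVP: within 0.7 kcal/mol of that value eight times out of ten; the ranking is kept in 54 of 60 ranked pairs; for a single reaction energy the median shift is 1.5 kcal/mol: at least twice a difference's 0.3 kcal/mol; the counts compare one setting with the other and give no verdict on either level.

The rule, applied to this pair, misses by 0.1 kcal/mol, within the 0.7 kcal/mol allowed; the 3-fluorophenyl member lies lower at M06-2X/def2-TZVP, while at ωB97M-V/def2-TZVP no lower member can be named.

How often such an estimate holds was counted on some computed cases of the class; for further cases it may hold less often.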